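`C/[CH:9]=[CH:8]/[CH2:6][O:4][c:2]1cc[c:1]([N+](=O)[O-])[cH:10][cH:5]1`

A methyl group sits on C9, the outer alkene carbon of the side chain, and a nitro group sits on C1 of the benzene ring, in the step `C/[CH:9]=[CH:8]/[CH2:6][O:4][c:2]1cc[c:1]([N+](=O)[O-])[cH:10][cH:5]1>>C[C@H:9]([CH:8]=[CH2:6])[C@@H:5]1[C:2](=[O:4])C=C[C:1]([N+](=O)[O-])=[CH:10]1`. The step drawn here, read from left to right, is a Claisen-type [3,3]-sigmatropic rearrangement of an allyl vinyl or allyl aryl ether, sulfide or amine.

The reactant is an aryl ether. O4 joins the ring carbon C2 to the methylene carbon C6. C6 is bonded to C8, and C8 is joined to C9 by a double bond drawn trans. C5, the reacting ring carbon, stands next to C2 and bears a hydrogen. Its other ring neighbour is C10, which also bears a hydrogen and is bonded to C1. C1 stands opposite C2 across the six-membered ring.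

In this step C5-C9 forms and O4-C6 breaks. C2-O4 rises to a double bond, and C6-C8 rises to a double bond. C8-C9 drops to a single bond. C5-C2 drops to a single bond, and C5-C10 drops to a single bond. C10-C1 rises to a double bond. At the saddle point the ring of reacting atoms is six-membered, a boat, made up of C5, C2, O4, C6, C8 and C9; the bonds C5-C10 and C10-C1 lie outside it.

The product is a cyclohexadienone. C2 now bears the ketone oxygen, and C5 bears a hydrogen and the new side chain through C9. C9 carries the methyl group, a hydrogen and a vinyl group made up of C8 and C6. C5 and C9 are both drawn as stereocentres.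

Counted from the reactant at its lowest located minimum: electronic energies, gas phase, geometries from B3LYP-D3(BJ)/def2-SVP throughout. 36.5 kcal/mol at B3LYP-D3(BJ)/def2-SVP, 34.4 kcal/mol at B3LYP-D3(BJ)/def2-TZVP: this step's barrier moves by -2.1 kcal/mol between the two. Among the 2,091 steps of its class computed alike the median move is -1.3 kcal/mol; between -2.2 kcal/mol and -0.1 kcal/mol lie eight of ten: this step lies inside that span. What to allow for on a next step of this class computed alike: 1.2 kcal/mol around the barrier at B3LYP-D3(BJ)/def2-SVP with the class's median added, as in eight of ten or more of these steps. Tried on this step: 35.2 kcal/mol expected, 34.4 kcal/mol found at B3LYP-D3(BJ)/def2-TZVP: off by 0.8 kcal/mol, inside the allowance.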